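The question: follow the reaction `C[N:6]=[N+:8]=[N-:5].N#Cc1cccc([C:9]#[CH:2])c1>>C[n:6]1[n:8][n:5][c:9](-c2cccc(C#N)c2)[cH:2]1` along its path, from the reactant end to the product end, and give the barrier.

Two bonds have to be made, N6-C2 and N5-C9, and no bond has to be broken outright. In the azide `C[N:6]=[N+:8]=[N-:5]` the methyl group sits on N6, N8 is the central nitrogen with the formal positive charge, and N5 is the terminal nitrogen with the formal negative charge. In the alkyne `[CH:2]#[C:9]c1cccc(C#N)c1` C2 is the terminal carbon and carries the hydrogen, while C9 carries the benzene ring with its cyano group. N6-N8 and N8-N5 are drawn as double bonds in the azide, and C2-C9 as a triple bond in the alkyne. The product `C[n:6]1[cH:2][c:9](-c2cccc(C#N)c2)[n:5][n:8]1` holds a ring of five atoms, three of them nitrogen and two carbon. Going round that ring one meets N6, N8, N5, C9 and C2, and C2 closes back onto N6. Read off the product, the carbon with the hydrogen, C2, ends up bonded to the nitrogen with the methyl group, N6, and the carbon with the benzene ring, C9, to the terminal nitrogen, N5. The step drawn here, read from left to right, is a 1,3-dipolar cycloaddition of an azide to an alkyne.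

What has to be settled is how the energy and these distances run along the path. Unless something else is named, an energy here is an electronic energy at B3LYP-D3(BJ)/def2-SVP in the gas phase and a barrier is counted from the complex of the two partners. By bond order is meant the Wiberg bond order in the IAO basis.

The atoms to watch are N6 with C2 and N5 with C9. In the calculation, the point at 1% of the stretch of the path in which the bonds change has an electronic energy at B3LYP-D3(BJ)/def2-SVP in the gas phase of 12.6 kcal/mol above the complex of the two partners, with 2.42 Å for N6-C2 (bond order 0.08), 2.60 Å for N5-C9 (0.06). Where does the transition state lie? The transition state comes at 29% of the stretch of the path in which the bonds change. How high does it stand? The calculation finds a barrier of 18.8 kcal/mol in electronic energy above the complex of the two partners at B3LYP-D3(BJ)/def2-SVP in the gas phase. Beside it stands a barrier of 22.6 kcal/mol in electronic energy above the complex of the two partners at ωB97M-V/def2-TZVP//B3LYP-D3(BJ)/def2-SVP in the gas phase. How far have N6-C2 and N5-C9 come at the transition state? The two forming bonds have made 21% of their change in bond order at the transition state, on average: by that measure (under 40% early, over 60% late) it is early; where it lies on the way, in per cent of the stretch, is another measure. Along the path the bonds change in one stage.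

Now back to N6, C2, N5 and C9, the atoms of the two new bonds. Then the point at 100% of the stretch of the path in which the bonds change has an electronic energy at B3LYP-D3(BJ)/def2-SVP in the gas phase of 55.0 kcal/mol below the complex of the two partners, with 1.41 Å for N6-C2 (bond order 1.22), 1.44 Å for N5-C9 (1.23). The point at 100% of that stretch is not the path's end: its energy stands 17.0 kcal/mol above the minimum at the product end of the path. The step has a reaction energy of -72.0 kcal/mol in electronic energy between the minima at the two ends of the path at B3LYP-D3(BJ)/def2-SVP in the gas phase.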